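`CCC[S@@:6]([CH2:3][CH:4]=[CH2:8])=[O:9]`

Three groups sit on the sulfur S6: a propyl chain, the oxygen O9 and an allyl chain. That chain starts at the methylene C3, runs on to C4 and ends in the terminal methylene C8, which is joined to C4 by a double bond. The sulfur is drawn with a defined configuration.

The step as drawn is `CCC[S@@:6]([CH2:3][CH:4]=[CH2:8])=[O:9]>>CCC[S:6][O:9][CH2:8][CH:4]=[CH2:3]`.

As drawn, from left to right, this step is a [2,3]-sigmatropic rearrangement of an allylic sulfoxide or selenoxide (the Mislow-Evans type).

Which bonds change? Reading the two sides against each other, C8-O9 forms and C3-S6 breaks. C4-C3 rises to a double bond, while C8-C4 and S6-O9 each drop to a single bond. The propyl chain stays on the sulfur, and O9 now stands between S6 and C8. At the transition state the reacting atoms form a ring of five atoms.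

How high is that saddle point? One saddle point can carry several numbers, so a convention has to come first. Unless something else is named, an energy here is an electronic energy at ωB97M-V/def2-TZVP on geometries from B3LYP-D3(BJ)/def2-SVP in the gas phase and a barrier is counted from the reactant at its lowest located minimum.

Under that convention, the calculation arrives at a barrier of 26.3 kcal/mol above the reactant at its lowest located minimum, in electronic energy at ωB97M-V/def2-TZVP//B3LYP-D3(BJ)/def2-SVP in the gas phase.

What happens when the bare electronic energy is replaced, term by term? Zero-point energy comes in next, and the step shows a barrier of 25.7 kcal/mol above the reactant at its lowest located minimum, in electronic energy with zero-point energy at ωB97M-V/def2-TZVP//B3LYP-D3(BJ)/def2-SVP in the gas phase. For the enthalpy, the computed value is a barrier of 25.2 kcal/mol above the reactant at its lowest located minimum, in enthalpy at ωB97M-V/def2-TZVP//B3LYP-D3(BJ)/def2-SVP in the gas phase.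

And the free energy? The harmonic treatment yields a barrier of 26.6 kcal/mol above the reactant at its lowest located minimum, in free energy (harmonic, 1 atm) at ωB97M-V/def2-TZVP//B3LYP-D3(BJ)/def2-SVP in the gas phase. With the low modes treated after Grimme, the result is a barrier of 26.3 kcal/mol above the reactant at its lowest located minimum, in free energy (low modes after Grimme, 1 atm) at ωB97M-V/def2-TZVP//B3LYP-D3(BJ)/def2-SVP in the gas phase.

What does the choice of standard state do? The standard state of a free energy for a dissolved species is the fixed concentration to which every species is referred, in place of a fixed pressure. On that footing, the harmonic treatment yields a barrier of 26.6 kcal/mol above the reactant at its lowest located minimum, in free energy (harmonic, 1 M) at ωB97M-V/def2-TZVP//B3LYP-D3(BJ)/def2-SVP in the gas phase. The treatment of low modes after Grimme has a barrier of 26.3 kcal/mol above the reactant at its lowest located minimum, in free energy (low modes after Grimme, 1 M) at ωB97M-V/def2-TZVP//B3LYP-D3(BJ)/def2-SVP in the gas phase.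

From where is all this counted? The drawn step has one reacting molecule, so there are no two partners to hold apart. Every barrier so far starts from the zero named in the convention. The minimum at the reactant end of the path is a starting point of its own. Counted from it, the calculation has a barrier of 25.3 kcal/mol above the minimum at the reactant end of the path, in electronic energy at ωB97M-V/def2-TZVP//B3LYP-D3(BJ)/def2-SVP in the gas phase.

Where does the step lead? The path ends with a reaction energy that comes to 0.4 kcal/mol between the minima at the two ends of the path, in electronic energy at ωB97M-V/def2-TZVP//B3LYP-D3(BJ)/def2-SVP in the gas phase. A second value is a reaction energy that comes to -9.8 kcal/mol between the minima at the two ends of the path, in electronic energy at B3LYP-D3(BJ)/def2-SVP in the gas phase.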